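What happens to the bicycle in `COC(=O)[C:8]1=[C:4](c2ccccc2Cl)[C@H:7]2O[C@@H:9]1[CH:6]=[CH:2]2>>COC(=O)[c:8]1[c:4](-c2ccccc2Cl)[cH:7]o[cH:9]1.[CH:2]#[CH:6]`, and how high is its barrier?

Start with what sits on the atoms. C8 carries the ester group. C4 carries the aryl ring, a phenyl ring with chlorine on the carbon next to its point of attachment. A double bond joins C8 and C4. C7 and C9 are the two bridgehead carbons: each bears one hydrogen and each is bonded to the bridging oxygen. C7 is bonded to C4, and C9 is bonded to C8. The remaining carbons, C2 and C6, each bear one hydrogen and share the other double bond of the bicycle; C2 is bonded to C7, and C6 is bonded to C9.

Now walk round the carbons C8, C4, C7, C2, C6 and C9: they close a six-membered ring. The oxygen spans this ring between the two bridgeheads, so there are also two five-membered rings, each containing the oxygen. One of them contains C4 and C8, and the other contains C2 and C6.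

Next, compare the two sides of the arrow. The five-membered ring with C4 and C8 survives as a furan, with the ester group still on C8 and the aryl ring still on C4. The oxygen stays bonded to C7 and C9 on both sides. In the furan as drawn, the double bonds stand at C7-C4 and C8-C9, and C4-C8 is a single bond. C2 and C6 come away as acetylene, each still bearing its hydrogen, and a triple bond joins them. Two bonds must break for that fragment to come free: C7-C2 and C9-C6, the links between the alkene bridge and the bridgeheads. Read from right to left, the arrow is a cycloaddition of acetylene across C7 and C9 of the furan, so this step is a retro-Diels-Alder reaction.

No structure was relaxed in a solvent: each number there rests on single points at the gas-phase geometries and is set against the gas phase; energies are electronic, at B3LYP-D3(BJ)/def2-SVP, the barrier counted from the minimum at the reactant end of the path; 0.5 kcal/mol or less counts as about the same. For this fragmentation the calculation finds a barrier of 37.0 kcal/mol in the gas phase. In acetonitrile the conductor-like model raises the barrier by 0.2 kcal/mol and SMD raises it by 1.3 kcal/mol: the first counts as about the same as in the gas phase. In toluene the conductor-like model raises the barrier by 0.1 kcal/mol and SMD raises it by 1.5 kcal/mol: the first counts as about the same as in the gas phase. Between the two solvents in the conductor-like model the barrier differs by 0.1 kcal/mol, which counts as about the same. Charges are IAO charges. The labelled atoms are the ring carbons C2, C4, C6, C7, C8 and C9, with C7 and C9 as the bridgeheads: C7-C2 breaks, C9-C6 breaks, C7-C4 rises to a double bond, C8-C9 rises to a double bond, C6-C2 rises to a triple bond, and C4-C8 drops to a single bond. Signs aside, the labelled atoms bear about as much charge at the transition state as at the reactant end of the path. Take 100 steps computed alike whose labelled atoms bear about as much charge, signs aside, at the transition state: acetonitrile in the conductor-like model lowers the barrier in 47 of them, leaves it about the same in 35 and raises it in 18; this step is among the 35 with about the same barrier; in SMD acetonitrile raises this step's barrier.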